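Read `C[C:2]#[N+:5][O-:6].CC(=O)/[CH:9]=[CH:3]/N(C)C>>CC(=O)[C@@H:9]1[O:6][N:5]=[C:2](C)[C@H:3]1N(C)C` from left to right: the bonds to make are C2-C3 and O6-C9, and no bond has to break outright. C3-C9 drops to a single bond. C2-N5 is drawn triple on the left and double on the right. N5-O6 is drawn single on both sides, with a formal plus on N5 and a formal minus on O6 on the left and neither charge on the right.

Now the two partners as a chemist draws them. In `C[C:2]#[N+:5][O-:6]` there is a chain of three heavy atoms, C2, N5 and O6, and C2 also carries a methyl group. In `CC(=O)/[CH:9]=[CH:3]/N(C)C` there is a trans alkene, with the acetyl group on C9 and the dimethylamino group on C3. The way the product is drawn tells us how the ends pair up: C2 joins the carbon with the amine on it, C3, and O6 joins the carbon with the acetyl group on it, C9. Those two links close a five-membered ring, running C9, O6, N5, C2, C3 and back to C9. The one double bond left in that ring lies between N5 and C2. C3 and C9 each keep one hydrogen, and both are drawn as stereocentres in `CC(=O)[C@@H]1ON=C(C)[C@H]1N(C)C`.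

The calculation connects the partners and the product through one saddle point. There the reacting atoms form a ring of five atoms, and the carbonyl of the acetyl group is s-cis to the reacting C3-C9 double bond. How high is that point?

Energies are electronic, at B3LYP-D3(BJ)/def2-SVP; the barrier is counted from the complex of the two partners; each number in a solvent rests on single points at the gas-phase geometries and is set against the gas phase; 0.5 kcal/mol or less counts as about the same. For this step the calculation gives a barrier of 25.4 kcal/mol in the gas phase. The ring at that saddle point is made of C2, C3, C9, O6 and N5. With the conductor-like model, acetonitrile raises the barrier by 0.8 kcal/mol; toluene raises it by 0.5 kcal/mol: the second counts as about the same as in the gas phase. The methyl group on C2 and the acetyl group on C9 are drawn unchanged on both sides of the reaction. With SMD, acetonitrile raises the barrier by 0.6 kcal/mol; toluene raises it by 0.7 kcal/mol. The dimethylamino group on C3 is also drawn unchanged on both sides. Which of the two continuum models is used, the conductor-like one or SMD, moves the barrier by no more than 0.5 kcal/mol for either solvent. The charges are IAO charges. The labelled atoms are C2, N5 and O6 of `C[C:2]#[N+:5][O-:6]` and the alkene carbons C3 and C9 of `CC(=O)/[CH:9]=[CH:3]/N(C)C`; at them C2-C3 and O6-C9 form, C3-C9 drops to a single bond, C2-N5 is drawn triple on the left and double on the right, and N5-O6 is drawn single on both sides. The labelled atoms bear 0.25 e less charge, whatever its sign, at the transition state than at the reactant end of the path. In every 100 steps computed alike whose labelled atoms bear over 0.10 e less charge, signs aside, at the transition state, acetonitrile in the conductor-like model lowers the barrier in 31, raises it in 33 and leaves it about the same in 36: this step belongs to the 33 with the higher barrier; in SMD acetonitrile raises this step's barrier.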